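A forecaster working blind sees the structures and the bonds that change, and it sees no number of the calculation. The reaction as drawn is `C1(=C\C(C#N)=C\c2ccc(cc2)C(F)(F)F)/C(=O)[N:9]([CH2:1])C(S1)=S.[CH2:8]=[CH:4]C(OC)=O>>C(/c1ccc(C(F)(F)F)cc1)=C(\C=C1\C([N:9]([CH2:1][CH2:8][CH:4]C(OC)=O)C(S1)=S)=O)C#N`. In kind, the step is an attack of a carbon radical on an alkene that bears an acceptor group. The labels mark C1, the methylene carbon on the ring nitrogen N9, and C8 and C4, the two alkene carbons of the methyl acrylate, with the ester group on C4. C1-C8 forms, C8-C4 becomes a single bond, and the product carries its radical centre on C4.

The forecaster reasoned that a new carbon-carbon sigma bond replacing a pi bond should make the step clearly exothermic. The transition state should then be early, with a long forming bond. The forecaster judged that the ring carbonyl and thiocarbonyl groups shared the nitrogen lone pair heavily, so the radical should gain only weak stabilisation and moderate nucleophilic character. The polar match with the alkene would then help without being strong. The radical was thought to keep much of the reactivity of a simple primary alkyl radical, and a small intrinsic barrier would go with that. The forecaster argued as well that the large conjugated substrate should bind the acrylate well. Some of those contacts would be lost at the reactive geometry, and that loss should add to the barrier.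

Counting starts at the two partners' complex, with gas-phase electronic energy. Behind energies and structures stands a neural network potential, OrbMol v2. The energy balance of the step is a -21.6 kcal/mol reaction energy between the two end minima. The step has a barrier of 8.4 kcal/mol; the blind guess of 7.5 kcal/mol for the barrier was 0.9 kcal/mol too low. The start is one located arrangement of the partners, in one conformer, which need not be the lowest.

The geometry comes next, beginning with the alkene bond of the acrylate and the bond between the ring nitrogen and its methylene carbon, which show C8-C4 measuring 1.33 Å at the path's start and N9-C1 at 1.37 Å at the path's start. On the other side of the step stand C1-C8 at 1.54 Å at the product end, C8-C4 at 1.48 Å at the product end of the path and N9-C1 at 1.45 Å in the path's last minimum. Between these two pictures lie C8-C4 at 1.36 Å at the saddle and N9-C1 at 1.38 Å at the saddle. The forming bond shows a C1-C8 distance of 2.25 Å in the transition structure, and the guess of 2.30 Å for C1-C8 proved 0.05 Å too long. The potential imitates ωB97M-V with def2-TZVPD.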